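Let us look at what sits on the reacting atoms. The first reactant is `C[C:2]1([NH2:8])N[CH:1]1O`, a three-membered ring made of C1, C2 and a ring nitrogen. C2 carries a methyl group and the amino group whose nitrogen is N8 and whose hydrogen is H8. C1 carries a hydroxyl group and one hydrogen. The second reactant is `[NH:3]=[CH2:9]`, with a double bond drawn between N3 and the methylene carbon C9. The product is one open chain, `[H]/[N:8]=[C:2](\C)N[CH:1](O)[NH:3][CH3:9]`.

Setting the two drawings side by side, we can list the changes. C1-C2 breaks, and the three-membered ring is gone in the product. C1-N3 forms. N8-H8 breaks and C9-H8 forms, which turns the methylene group into a methyl group. C2-N8 rises to a double bond, and C9-N3 drops to a single bond. The reacting atoms C1, C2, N8, H8, C9 and N3 make a ring of six at the saddle point.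

What would one guess from the drawings alone? The forecaster reasoned that C1-C2 should be the weakest bond in the array. It expected that bond to be greatly stretched at the saddle point, since the small ring should open readily when N3 begins to bond to C1. The forecaster thought that N8 would hold on to H8 until the growing double-bond character at C2 made that hydrogen acidic. The N8-H8 bond was expected to be only moderately lengthened, so C1-C2 should be the one further along. For the height, the forecaster argued that several bonds changing at once should be costly and that carbon of the imine should accept hydrogen poorly. It expected the opening of the small ring and the push of the amino lone pair to bring the cost down again.

Now the geometry of the saddle point. The calculation gives C9-H8 at 1.27 Å and C1-N3 at 2.45 Å and N8-H8 at 1.47 Å and C1-C2 at 1.87 Å at the transition state. On the ring bond: the forecast of 2.15 Å for C1-C2 came out 0.28 Å too long. On the bond from nitrogen to hydrogen: the forecast of 1.20 Å for N8-H8 came out 0.27 Å too short.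

How far has each bond come? A word on definitions before we answer: by bond order is meant the Wiberg bond order in the IAO basis, by charge the IAO charge, at B3LYP-D3(BJ)/def2-SVP on the data set's geometries. For the hydrogen the calculation finds that N8-H8 has made 65% of its change in bond order at the transition state, and C9-H8 has made 61% of its change in bond order. On this pair, at the transition state, N8-H8 and C9-H8 are about equally far along. For the carbon skeleton it finds that C1-C2 has made 50% of its change in bond order at the transition state, and C1-N3 has made 27% of its change in bond order. Around C1 the calculation finds that at the transition state, C1-C2 is further along than C1-N3. On the two breaking bonds: the blind forecast that C1-C2 would be further along than N8-H8 at the transition state has the numbers leaning against it: they put N8-H8 ahead, though not by enough on every measure for a firm call. Over the whole array, on average the four forming and breaking bonds stand at 51% of their change in bond order at the transition state, and this is a central transition state.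

Where does the charge sit in the six-membered array? The calculation puts N8 with a charge of -0.52 e at the transition state and C1 with a charge of 0.20 e.

Only now do we ask about energy, and the convention comes with it: the level is B3LYP-D3/TZVP in the gas phase and the energies are given in electronic energy, unless something else is named; a barrier is counted from the separate reactants, each as the data set optimised it on its own. The energies are the RGD1 data set's own, at B3LYP-D3/TZVP; the set assigned the saddle point to this reaction with a trained classifier and reports no path followed from it at a DFT level; bond orders and charges are ours, at B3LYP-D3(BJ)/def2-SVP on the data set's geometries. For the climb the calculation gives a 57.4 kcal/mol barrier in electronic energy at B3LYP-D3/TZVP in the gas phase (above the separate reactants, each as the data set optimised it on its own). On the height: the blind forecast of 27.0 kcal/mol for the barrier in electronic energy at B3LYP-D3/TZVP in the gas phase (above the separate reactants, each as the data set optimised it on its own) came out 30.4 kcal/mol too low. Comparing the two sides, the calculation gives a reaction energy of -48.6 kcal/mol in electronic energy at B3LYP-D3/TZVP in the gas phase (between the molecules of the two sides, each as the data set optimised it on its own). For the way back it gives a 106.0 kcal/mol reverse barrier in electronic energy at B3LYP-D3/TZVP in the gas phase (above the product as the data set optimised it on its own). A second calculation, at the more reliable ωB97M-V/def2-TZVP//B3LYP-D3(BJ)/def2-SVP and with each molecule at its lowest located minimum, gives this step a forward barrier of 65.3 kcal/mol.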